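What I read off any drawing is the groups on the reacting atoms: `CO/[CH:10]=[CH:4]\C.C[C:5](=[O:6])[O:7][OH:1]>>CO[C@@H:10]1[C@H:4](C)[O:1]1.C[C:5]([OH:6])=[O:7]`. The step drawn here, read from left to right, is an epoxidation of an alkene by a peracid (the Prilezhaev reaction). The alkene is `C/[CH:4]=[CH:10]\OC`, an enol ether. Its double bond joins C10 and C4, and each of these two carbons carries one hydrogen. C10 also carries a methoxy group, bonded through the methoxy oxygen, and C4 carries a methyl group. The double bond is drawn cis, with the methoxy and methyl groups on the same side. The oxidant is `C[C:5](=[O:6])[O:7][OH:1]`, peracetic acid. Its C5 carries a methyl group, a double bond to O6 and a single bond to O7. O7 is bonded to O1, and O1 carries H1. Neither reactant has a ring, and neither carries a formal charge.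

The oxygen taken up by the alkene is O1, the outer oxygen of the peroxide unit, and it is bonded to both alkene carbons in the product. C4-O1 forms and C10-O1 forms, while O1-O7 breaks. C4-C10 drops to a single bond. H1 ends up on the other side of the acid: O1-H1 breaks and H1-O6 forms. At C5, the two oxygens trade roles. O7-C5 rises to a double bond, and C5-O6 drops to a single bond.

What is new in `CO[C@H:10]1[O:1][C@H:4]1C` is a three-membered ring of C4, C10 and O1, with the methoxy group on C10 and the methyl group on C4. The other product, `C[C:5](=[O:7])[OH:6]`, is acetic acid, in which O7 is now the carbonyl oxygen and O6 the hydroxyl oxygen bearing H1.

In this class two molecules meet at the saddle point; level, geometries and harmonic frequencies: B3LYP-D3(BJ)/def2-SVP; ideal gases, 298.15 K, 1 atm each; barriers count from the separated molecules. The Gibbs free energy of activation is the electronic barrier plus the changes in zero-point energy and thermal enthalpy, plus the entropy term, which is minus the temperature times the change in entropy. This reaction's barrier: 5.7 kcal/mol in electronic energy, 18.0 kcal/mol in free energy; the correction is +12.3 kcal/mol. Two molecules become one unit at the saddle point, so free motion turns into vibration: the entropy term alone comes to +12.2 kcal/mol. 177 reactions counted for the class: a median correction of +10.8 kcal/mol, four in five between +10.2 kcal/mol and +11.8 kcal/mol; here it lies over that range. What to try on a further reaction of the class: add 10.8 kcal/mol, allow a margin of 1.0 kcal/mol; at least four cases in five stayed inside that. This reaction's own sum, 16.5 kcal/mol, misses the computed 18.0 kcal/mol by 1.5 kcal/mol: outside the margin.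

How often such an estimate holds was counted on some computed cases of the class; for further cases it may hold less often.

B3LYP-D3(BJ)/def2-SVP puts this step's electronic barrier too low. On the same geometries ωB97M-V/def2-TZVP gives this step an electronic barrier of 18.4 kcal/mol, though it may overshoot there.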